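How far does the barrier of an azide adding to a terminal alkyne move when all we change is the group on the methylene beside the triple bond?

Let us put one member on the board, the trifluoromethyl member: `COC[N:3]=[N+:7]=[N-:2].FC(F)(F)C[C:9]#[CH:5]>>COC[n:3]1[n:7][n:2][cH:5][c:9]1CC(F)(F)F`. The azide is `COC[N:3]=[N+:7]=[N-:2]` and the alkyne is `[CH:5]#[C:9]CC(F)(F)F`. We walk along the azide with the labels. N3 carries the carbon chain, N7 is the middle nitrogen with the formal plus charge, and N2 is the terminal nitrogen with the formal minus charge. On the alkyne, C5 is the end that carries hydrogen, and C9 is the inner carbon, joined to the methylene. Two bonds form, N3-C9 and N2-C5, and neither partner has a bond drawn as breaking. C9-C5, a triple bond as drawn, ends up as a ring bond of the product `COC[n:3]1[n:7][n:2][cH:5][c:9]1CC(F)(F)F`. That product has a five-membered ring of N3, N7, N2, C5 and C9, and the methylene stays on C9, next to N3.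

All six members share this reaction and these labels, and the azide is the same in each of them. Only the group on the methylene differs. That methylene stands between the group and C9, so the variation touches none of the reacting atoms directly.

We can sort the six by the atom bonded to the methylene. Three members put an oxygen there. In the trifluoromethoxy member `C#CCOC(F)(F)F` that oxygen bears a carbon with three fluorines, in the ethoxy member `C#CCOCC` a chain of two carbons, and in the methoxycarbonyloxy member `C#CCOC(=O)OC` a carbonyl carbon. The other three put a carbon there. In the trifluoromethyl member it is the carbon with three fluorines, and in the remaining two it is a ring atom of a five-membered ring. In the oxazol-2-yl member `C#CCc1ncco1` that ring carbon is bonded to the ring oxygen and the ring nitrogen, and in the 3-furyl member `C#CCc1ccoc1` it is bonded to two ring carbons.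

So the questions on the board are these. How high is each barrier? Do the three oxygen members land near one another, and the three carbon members likewise? What else changes from member to member along with the barrier?

We fix the convention now: energies are given in electronic energy at ωB97M-V/def2-TZVP//B3LYP-D3(BJ)/def2-SVP in the gas phase and a barrier is counted from the separated molecules, unless something else is named.

We take the barriers in pairs, beginning with two of the carbon members: the barrier in electronic energy above the separated molecules at ωB97M-V/def2-TZVP//B3LYP-D3(BJ)/def2-SVP in the gas phase for the trifluoromethyl member, 18.9 kcal/mol, is higher than that for the oxazol-2-yl member, 17.1 kcal/mol. Next come two of the oxygen members: the barrier in electronic energy above the separated molecules at ωB97M-V/def2-TZVP//B3LYP-D3(BJ)/def2-SVP in the gas phase for the trifluoromethoxy member, 16.7 kcal/mol, and that for the ethoxy member, 16.4 kcal/mol, are about the same. The last pair crosses our two groups: the barrier in electronic energy above the separated molecules at ωB97M-V/def2-TZVP//B3LYP-D3(BJ)/def2-SVP in the gas phase for the 3-furyl member, 17.9 kcal/mol, is higher than that for the methoxycarbonyloxy member, 16.5 kcal/mol. Across the six, the calculation finds a range of 2.5 kcal/mol between the lowest and the highest value of the barrier in electronic energy above the separated molecules at ωB97M-V/def2-TZVP//B3LYP-D3(BJ)/def2-SVP in the gas phase in the series.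

Now we look at other quantities, one at a time, and we begin at the product end of the path, keeping the same pairs. The opening pair shows a reaction energy of -76.1 kcal/mol in electronic energy between the separate, relaxed molecules of the two sides at ωB97M-V/def2-TZVP//B3LYP-D3(BJ)/def2-SVP in the gas phase for the trifluoromethyl member and a reaction energy of -76.9 kcal/mol in electronic energy between the separate, relaxed molecules of the two sides at ωB97M-V/def2-TZVP//B3LYP-D3(BJ)/def2-SVP in the gas phase for the oxazol-2-yl member. The second pair comes out with a reaction energy of -77.4 kcal/mol in electronic energy between the separate, relaxed molecules of the two sides at ωB97M-V/def2-TZVP//B3LYP-D3(BJ)/def2-SVP in the gas phase for the trifluoromethoxy member and a reaction energy of -76.7 kcal/mol in electronic energy between the separate, relaxed molecules of the two sides at ωB97M-V/def2-TZVP//B3LYP-D3(BJ)/def2-SVP in the gas phase for the ethoxy member. The third pair has a reaction energy of -78.4 kcal/mol in electronic energy between the separate, relaxed molecules of the two sides at ωB97M-V/def2-TZVP//B3LYP-D3(BJ)/def2-SVP in the gas phase for the methoxycarbonyloxy member and a reaction energy of -77.0 kcal/mol in electronic energy between the separate, relaxed molecules of the two sides at ωB97M-V/def2-TZVP//B3LYP-D3(BJ)/def2-SVP in the gas phase for the 3-furyl member.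

Then we go to the saddle point itself. How far have the new bonds come there? The bond orders are of Wiberg's kind, in the IAO basis, at B3LYP-D3(BJ)/def2-SVP. Across the series, the transition state is early in all six members. For two of the carbon members, the two forming bonds have made 22% of their change in bond order on average at the transition state of the trifluoromethyl member, and the two forming bonds have made 23% of their change in bond order on average at the transition state of the 3-furyl member.

What do the two distances look like at that point? We start with the oxygen members: N3-C9 at the transition state of the trifluoromethoxy member, 2.20 Å, is longer than N2-C5, 2.13 Å, and N3-C9 at the transition state of the methoxycarbonyloxy member, 2.20 Å, is longer than N2-C5, 2.13 Å. In the third of them, N3-C9 at the transition state of the ethoxy member, 2.20 Å, is longer than N2-C5, 2.16 Å. Now the two members with a ring on the methylene: N3-C9 at the transition state of the 3-furyl member, 2.21 Å, is longer than N2-C5, 2.12 Å, and N3-C9 at the transition state of the oxazol-2-yl member, 2.22 Å, is longer than N2-C5, 2.12 Å. That leaves lengths of 2.20 Å for N3-C9 and 2.17 Å for N2-C5 at the transition state of the trifluoromethyl member.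

How evenly do the two new bonds change? For the two ring members, the calculation finds a synchronicity of 0.92 at the transition state of the 3-furyl member and a synchronicity of 0.93 at the transition state of the oxazol-2-yl member. The oxygen members carry a synchronicity of 0.95 at the transition state of the trifluoromethoxy member, a synchronicity of 0.95 at the transition state of the methoxycarbonyloxy member and a synchronicity of 0.96 at the transition state of the ethoxy member. We close the board where we opened it: at the transition state of the trifluoromethyl member, N2-C5 and N3-C9 are about equally far along, with a synchronicity of 0.96 at the transition state of the trifluoromethyl member.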